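The ring in which the bonds change holds six atoms at the saddle point of this reaction: `[H]/[N:4]=[C:2](\C)[CH2:1][CH:9](O)[CH2:6]C>>C/[CH:6]=[CH:9]/O.C[C:2]([NH2:4])=[CH2:1]`. Those six are N4, C2, C1, C9, C6 and H6.

As a synthetic chemist, I start with the bookkeeping. In the starting material `[H]/[N:4]=[C:2](\C)[CH2:1][CH:9](O)[CH2:6]C` the nitrogen carries its own hydrogen and is double-bonded to C2, which also bears a methyl group. C1 is a plain methylene between C2 and C9, C9 carries the hydroxyl group, and C6 carries a methyl group and, among its hydrogens, H6. H6 has to leave C6 and end up on nitrogen: H6-C6 breaks and N4-H6 forms. C1-C9 breaks as well, and that is the bond that cuts the molecule in two. C9-C6 rises to a double bond, C2-C1 rises to a double bond, and C2-N4 drops to a single bond. Out come two small molecules, `C/[CH:6]=[CH:9]/O` with the hydroxyl group on C9 and `[CH2:1]=[C:2](C)[NH2:4]` with the amino group on C2.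

The saddle point and the minima on both sides were optimised at B3LYP-D3(BJ)/def2-SVP, and every other level here is a single point on those geometries. The drawing carries no energy, so the questions stay open. How high is the barrier to this split? How far does that figure differ from level to level? What separates the two ends of the path?

What follows is electronic energy at B3LYP-D3(BJ)/def2-SVP in the gas phase wherever nothing else is named, with each barrier counted from the minimum at the reactant end of the path.

Two other levels stand beside the geometry's own, and the shifts come before the barriers. In the calculation, in electronic energy in the gas phase, the change from B3LYP-D3(BJ)/def2-SVP to M06-2X/def2-TZVP//B3LYP-D3(BJ)/def2-SVP raises the barrier, counted from the minimum at the reactant end of the path, by 5.5 kcal/mol.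

Now the remaining level. As computed, in electronic energy in the gas phase, the change from B3LYP-D3(BJ)/def2-SVP to ωB97M-V/def2-TZVP//B3LYP-D3(BJ)/def2-SVP raises the barrier, counted from the minimum at the reactant end of the path, by 7.0 kcal/mol.

Now the barrier itself, taken in that same order and starting from the level of the geometry. The barrier in electronic energy above the minimum at the reactant end of the path in the gas phase, always with the saddle point and the minima on both sides as optimised at B3LYP-D3(BJ)/def2-SVP, comes to 50.3 kcal/mol at B3LYP-D3(BJ)/def2-SVP, 55.8 kcal/mol at M06-2X/def2-TZVP and 57.4 kcal/mol at ωB97M-V/def2-TZVP.

For the split of one molecule into two, the calculation has a reaction energy in electronic energy between the minima at the two ends of the path at B3LYP-D3(BJ)/def2-SVP in the gas phase that comes to 19.6 kcal/mol. Alongside it stands a reaction energy in electronic energy between the minima at the two ends of the path at M06-2X/def2-TZVP//B3LYP-D3(BJ)/def2-SVP in the gas phase that comes to 19.9 kcal/mol. The third figure for the same split is a reaction energy in electronic energy between the minima at the two ends of the path at ωB97M-V/def2-TZVP//B3LYP-D3(BJ)/def2-SVP in the gas phase that comes to 21.2 kcal/mol.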